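`CC(C)(C)[N+:5](=[CH2:1])[O-:9].CS[C:6]#[C:2]C>>CS[C:6]1=[C:2](C)[CH2:1][N:5](C(C)(C)C)[O:9]1`

`CC(C)(C)[N+:5](=[CH2:1])[O-:9].C[C:2]#[C:6]CO>>CC(C)(C)[N:5]1[CH2:1][C:2](C)=[C:6](CO)[O:9]1`

The two reactions shown share their class: either one, taken from left to right as drawn, is a 1,3-dipolar cycloaddition of a nitrone to an alkyne.

Both reactions start from the same nitrone on the left-hand side: C1 is a methylene end double-bonded to N5, N5 bears a tert-butyl group and a formal positive charge, and O9, singly bonded to N5, bears a formal negative charge. The nitrone's partner in each case is an alkyne with a triple bond C2-C6 and a methyl group on C2. On the right-hand side of each reaction stands one neutral molecule, a five-membered ring of the atoms C1, C2, C6, O9 and N5. Two bonds form, C1-C2 and O9-C6, and they close this ring. C1-N5 drops to a single bond, and C2-C6, triple on the left-hand side, is a double bond in the ring. The formal charges on N5 and O9 are gone. The one group that changes is the group on C6. In the methylthio member, the sulfur atom of the methylthio group is bonded directly to C6, an alkyne carbon on the left-hand side and on the right-hand side the ring carbon that also carries O9. In the hydroxymethyl member, the carbon of the hydroxymethyl group is bonded to C6 on both sides, and its hydroxyl oxygen stands two bonds from C6.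

Which member has the lower, that is the more negative, reaction energy is said only for differences above 1.0 kcal/mol; reactants and products keep the structures optimised at B3LYP-D3(BJ)/def2-SVP, at whichever level their energy is computed; both reaction energies are defined alike: the difference between the separate, relaxed molecules of the two sides, with the left-hand side subtracted; the reaction energies compared are electronic ones, for the gas phase. At B3LYP-D3(BJ)/def2-SVP, -47.7 kcal/mol is computed as the reaction energy of the methylthio member, -50.1 kcal/mol as that of the hydroxymethyl member: a difference of 2.4 kcal/mol, and the hydroxymethyl member lies lower. The reaction energies at B3LYP-D3(BJ)/def2-TZVP are -40.3 kcal/mol (the methylthio member) and -41.7 kcal/mol (the hydroxymethyl member); the difference comes to 1.4 kcal/mol, and the lower value belongs to the hydroxymethyl member. Subtracting the methylthio member's reaction energy from the hydroxymethyl member's gives the energy of a formal exchange: the hydroxymethyl member's reaction forwards, the methylthio member's backwards. The methylthio member's reaction energy shifts by +7.4 kcal/mol between B3LYP-D3(BJ)/def2-SVP and B3LYP-D3(BJ)/def2-TZVP; the hydroxymethyl member's shifts by +8.4 kcal/mol; the difference between the two changes by 1.0 kcal/mol, from -2.4 kcal/mol to -1.4 kcal/mol. The count for this class covers 482 pairs built from 461 reactions: this change of level shifts a reaction energy by 7.5 kcal/mol and the difference within a pair by 0.6 kcal/mol, median sizes; in eight pairs out of ten the difference changes by at most 1.1 kcal/mol; for the 315 pairs that can be ranked at B3LYP-D3(BJ)/def2-SVP, the ranking at B3LYP-D3(BJ)/def2-TZVP is the same in 285, reversed in none and too close to call in 30; the pairs counted for the class include this pair. For one more pair from the class, the difference at B3LYP-D3(BJ)/def2-TZVP can be put equal to the one at B3LYP-D3(BJ)/def2-SVP, a rule that is off by 1.1 kcal/mol or less eight times out of ten; the ranking is kept in 285 of 315 ranked pairs; for a single reaction energy the median shift is 7.5 kcal/mol: at least twice a difference's 0.6 kcal/mol; what is measured is the change of level, not the error of either level. For this pair the rule is off by 1.0 kcal/mol, a miss within the 1.1 kcal/mol that covers eight pairs in ten; and the hydroxymethyl member keeps the lower reaction energy from B3LYP-D3(BJ)/def2-SVP to B3LYP-D3(BJ)/def2-TZVP.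

How often such an estimate holds was counted on some computed cases of the class; for further cases it may hold less often.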